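In `C=C/[CH:6]=[N+:7](/C)[O-:2]` the carbon C6 bears a vinyl group and is doubly bonded to N7, which carries a methyl group and the formally negative oxygen O2. In `N#CC[CH:8]=[CH2:5]` the double bond C8-C5 has a bare methylene end at C5, while C8 holds a methylene group that leads on to the cyano group.

Which bonds must change to reach `C=C[C@H:6]1[N:7](C)[O:2][CH2:5][C@@H:8]1CC#N`? Two bonds form: C6-C8 closes between the two carbons that carry substituents, and O2-C5 closes between the oxygen and the methylene end. C6-N7 drops to a single bond, and C8-C5 drops to a single bond as well. The product as drawn holds a ring of five members, with the vinyl group and the cyanomethyl group on neighbouring carbons.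

What does the saddle point look like? There the reacting atoms form a ring of five atoms, and its shape is endo. Its geometry, like those of the minima, was optimised at B3LYP-D3(BJ)/def2-SVP in the gas phase.

How high is the climb, and how does the energy of the product compare? As a convention, energies are given in electronic energy at B3LYP-D3(BJ)/def2-SVP in the gas phase, unless something else is named, and a barrier is counted from the separated molecules. The optimised structures yield a barrier of 11.3 kcal/mol in electronic energy above the separated molecules at B3LYP-D3(BJ)/def2-SVP in the gas phase. For the whole step the calculation finds a reaction energy in electronic energy between the separate, relaxed molecules of the two sides at B3LYP-D3(BJ)/def2-SVP in the gas phase that comes to -24.5 kcal/mol.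

What do single points at other levels say of the same step? Take the two with the name M06-2X to begin with. One of them returns a barrier of 10.8 kcal/mol in electronic energy above the separated molecules at M06-2X/6-31G(d)//B3LYP-D3(BJ)/def2-SVP in the gas phase; set against B3LYP-D3(BJ)/def2-SVP, M06-2X/6-31G(d)//B3LYP-D3(BJ)/def2-SVP moves the barrier, counted from the separated molecules, by 0.6 kcal/mol, which counts as about the same, both in electronic energy in the gas phase. Beside it stands a reaction energy in electronic energy between the separate, relaxed molecules of the two sides at M06-2X/6-31G(d)//B3LYP-D3(BJ)/def2-SVP in the gas phase that comes to -35.6 kcal/mol.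

And its partner with the other basis set? Here the result is a barrier of 16.2 kcal/mol in electronic energy above the separated molecules at M06-2X/def2-TZVP//B3LYP-D3(BJ)/def2-SVP in the gas phase. Set against B3LYP-D3(BJ)/def2-SVP, M06-2X/def2-TZVP//B3LYP-D3(BJ)/def2-SVP raises the barrier, counted from the separated molecules, by 4.9 kcal/mol, both in electronic energy in the gas phase. The step as a whole has a reaction energy in electronic energy between the separate, relaxed molecules of the two sides at M06-2X/def2-TZVP//B3LYP-D3(BJ)/def2-SVP in the gas phase that comes to -28.7 kcal/mol.

What of the pair of ωB97X-D levels? Set against B3LYP-D3(BJ)/def2-SVP, ωB97X-D/6-311+G(d,p)//B3LYP-D3(BJ)/def2-SVP raises the barrier, counted from the separated molecules, by 4.0 kcal/mol, both in electronic energy in the gas phase. Set against B3LYP-D3(BJ)/def2-SVP, ωB97X-D/def2-TZVP//B3LYP-D3(BJ)/def2-SVP raises the barrier, counted from the separated molecules, by 6.0 kcal/mol, both in electronic energy in the gas phase.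

One level remains. It brings a reaction energy in electronic energy between the separate, relaxed molecules of the two sides at PBE0-D3(BJ)/def2-TZVP//B3LYP-D3(BJ)/def2-SVP in the gas phase that comes to -27.6 kcal/mol. For the climb it has a barrier of 13.7 kcal/mol in electronic energy above the separated molecules at PBE0-D3(BJ)/def2-TZVP//B3LYP-D3(BJ)/def2-SVP in the gas phase.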